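We begin with the ring of six atoms in which the bonds change, and we read it off the step on the board: `COC/[CH:7]=[CH:9]/[CH:1]=[CH2:8].CC(=O)OC[CH:5]=[O:3]>>COC[C@H:7]1[CH:9]=[CH:1][CH2:8][C@@H:5](COC(C)=O)[O:3]1`. The step drawn here, read from left to right, is a hetero-Diels-Alder reaction of a diene with a heterodienophile. The atoms C7, C9, C1 and C8 make up the chain of the diene `[CH2:8]=[CH:1]/[CH:9]=[CH:7]/COC`, and C5 and O3 are the carbonyl group of the heterodienophile `CC(=O)OC[CH:5]=[O:3]`. C7 carries the methoxymethyl group and C5 the acetoxymethyl group. Two new bonds close the ring: C8-C5 forms and C7-O3 forms. C1-C9 rises to a double bond, while C8-C1 and C9-C7 each drop to a single bond, and C5-O3 drops to a single bond too. The transition state we look at is the endo one, with acetoxymethyl as the reference group.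

So we ask: how high does this saddle point stand? In which kind of energy do we quote that height, and above which zero? What does each choice do to the number?

Before any height goes on the board, energies are given in electronic energy at ωB97M-V/def2-TZVP//B3LYP-D3(BJ)/def2-SVP in the gas phase and a barrier is counted from the separated molecules, unless something else is named. On that count the step has a 19.1 kcal/mol barrier at ωB97M-V/def2-TZVP//B3LYP-D3(BJ)/def2-SVP in the gas phase, in electronic energy, above the separated molecules.

Now we walk through the kinds of energy for this one saddle point. The next rung brings a 21.5 kcal/mol barrier at ωB97M-V/def2-TZVP//B3LYP-D3(BJ)/def2-SVP in the gas phase, in electronic energy with zero-point energy, above the separated molecules. Then we write down a 20.5 kcal/mol barrier at ωB97M-V/def2-TZVP//B3LYP-D3(BJ)/def2-SVP in the gas phase, in enthalpy, above the separated molecules. The first free energy on the board is a 35.1 kcal/mol barrier at ωB97M-V/def2-TZVP//B3LYP-D3(BJ)/def2-SVP in the gas phase, in free energy (harmonic, 1 atm), above the separated molecules. Its counterpart with the treatment of the low modes changed is a 36.1 kcal/mol barrier at ωB97M-V/def2-TZVP//B3LYP-D3(BJ)/def2-SVP in the gas phase, in free energy (low modes after Grimme, 1 atm), above the separated molecules.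

A standard state is the agreed concentration of every dissolved species to which a free energy refers. With that reference in place, we have a 33.2 kcal/mol barrier at ωB97M-V/def2-TZVP//B3LYP-D3(BJ)/def2-SVP in the gas phase, in free energy (harmonic, 1 M), above the separated molecules. The low-mode counterpart is a 34.2 kcal/mol barrier at ωB97M-V/def2-TZVP//B3LYP-D3(BJ)/def2-SVP in the gas phase, in free energy (low modes after Grimme, 1 M), above the separated molecules.

From where do we count? The two partners can stand apart, or they can sit in the complex that they form. Starting from that complex, we find a 20.8 kcal/mol barrier at ωB97M-V/def2-TZVP//B3LYP-D3(BJ)/def2-SVP in the gas phase, in electronic energy, above the complex of the two partners. The same starting point, taken in free energy, gives a 25.6 kcal/mol barrier at ωB97M-V/def2-TZVP//B3LYP-D3(BJ)/def2-SVP in the gas phase, in free energy (harmonic, 1 M), above the complex of the two partners. Now the gap between the two zeros. Counted from the complex of the two partners the barrier in electronic energy at B3LYP-D3(BJ)/def2-SVP in the gas phase is 4.5 kcal/mol higher than counted from the separated molecules. The depth of the complex is no sharp number here: in a double-zeta basis close partners borrow each other's basis functions, and that lowers both the complex and the transition state by a few kcal/mol against the separated molecules.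

Where does the step lead? The path has a reaction energy of -23.4 kcal/mol at ωB97M-V/def2-TZVP//B3LYP-D3(BJ)/def2-SVP in the gas phase, in electronic energy, between the minima at the two ends of the path. It also has a reaction energy of -20.7 kcal/mol at B3LYP-D3(BJ)/def2-SVP in the gas phase, in electronic energy, between the minima at the two ends of the path.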